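The question is what barriers the four ways of joining the diene `C/[CH:4]=[CH:8]/[CH:7]=[CH:5]/CO` to the aldehyde `FC(F)C[CH:9]=[O:2]` have, and how their transition states differ.

The diene chain runs C4, C8, C7, C5. C4 carries a methyl group and C5 carries a hydroxymethyl group, while C8 and C7 between them bear hydrogen. In the aldehyde, C9 is double-bonded to O2 and carries a difluoroethyl group.

Two bonds form, and they close a six-membered ring that contains O2. C4 and C5 can each take C9 or O2, so two pairings exist. On paths 1 and 2, C4-C9 and C5-O2 form. On paths 3 and 4, C5-C9 and C4-O2 form. Each pairing then goes by two names: path 1 and path 3 are endo, path 2 and path 4 are exo. On every path C7-C8 rises to a double bond, and C4-C8, C5-C7 and C9-O2 drop to a single bond. The drawn products are `C[C@@H:4]1[CH:8]=[CH:7][C@H:5](CO)[O:2][C@@H:9]1CC(F)F` on path 1, `C[C@H:4]1[CH:8]=[CH:7][C@@H:5](CO)[O:2][C@@H:9]1CC(F)F` on path 2, `C[C@H:4]1[CH:8]=[CH:7][C@@H:5](CO)[C@@H:9](CC(F)F)[O:2]1` on path 3 and `C[C@H:4]1[CH:8]=[CH:7][C@@H:5](CO)[C@H:9](CC(F)F)[O:2]1` on path 4.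

From the structures alone the forecaster reasoned that C9 would be the electrophilic end of the aldehyde and would seek the more electron-rich end of the diene. The forecaster thought that a methyl group would donate slightly better than a hydroxymethyl group. The forecaster expected that C4 would bond to C9 and C5 to O2 on electronic grounds, though those grounds were probably mistaken, since a better donor on C4 usually makes the far end, C5, the more electron-rich one. The forecaster pictured the free hydroxyl reaching O2 on paths 1 and 2, and that contact should organise the two partners. The forecaster expected that paths 3 and 4 would lie above paths 1 and 2. The forecaster judged that endo would lie below exo within each pairing, because the fluorinated chain should gain contact with the diene. The forecaster expected that the barriers would rise from path 1 through path 2 and path 3 to path 4.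

Here the level is ωB97M-V/def2-TZVP//B3LYP-D3(BJ)/def2-SVP in the gas phase, energies are told in electronic energy and a barrier is measured from the separated molecules, save where something else is named. The blind forecast that the barriers would rise in the order path 1, path 2, path 3 and path 4 holds as far as the calculation tells them apart: in rising order of the barrier in electronic energy above the separated molecules at ωB97M-V/def2-TZVP//B3LYP-D3(BJ)/def2-SVP in the gas phase: path 1, 19.7 kcal/mol, and path 2, 20.4 kcal/mol, about the same; path 3, 22.1 kcal/mol, and path 4, 22.9 kcal/mol, about the same.

For the pair that shares its bonds, the barrier in electronic energy above the separated molecules at ωB97M-V/def2-TZVP//B3LYP-D3(BJ)/def2-SVP in the gas phase of path 1 and that of path 2 lie 0.7 kcal/mol apart, which counts as about the same, and path 1 and path 2 lie too close to name a winner. Across the endo paths, the barrier in electronic energy above the separated molecules at ωB97M-V/def2-TZVP//B3LYP-D3(BJ)/def2-SVP in the gas phase of path 3 lies 2.4 kcal/mol above that of path 1. Set against path 4, the barrier in electronic energy above the separated molecules at ωB97M-V/def2-TZVP//B3LYP-D3(BJ)/def2-SVP in the gas phase of path 1 lies 3.2 kcal/mol below that of path 4.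

How far have the new bonds come at each transition state? For this question and the next, charges are IAO charges and bond orders are Wiberg bond orders in the IAO basis, at B3LYP-D3(BJ)/def2-SVP. In the calculation, the transition state is central in all four paths. Starting with path 1, C4-C9 has made 51% of its change in bond order at the transition state of path 1, while C5-O2 has made 33% of its change in bond order. C4-C9 is further along than C5-O2 at the transition state of path 1. Turning to path 2, C4-C9 has made 49% of its change in bond order at the transition state of path 2, while C5-O2 has made 34% of its change in bond order. For path 3, C5-C9 has made 52% of its change in bond order at the transition state of path 3, and C4-O2 has made 36% of its change in bond order. C5-C9 is further along than C4-O2 at the transition state of path 3. For path 4, C5-C9 has made 48% of its change in bond order at the transition state of path 4, and C4-O2 has made 36% of its change in bond order.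

What charges do the two ends of the diene carry at these saddle points? Path 1 has C4 with a charge of -0.13 e at the transition state of path 1 and C5 with a charge of 0.01 e. Path 2 has C4 with a charge of -0.14 e at the transition state of path 2 and C5 with a charge of 0.00 e. Path 3 has C5 with a charge of -0.16 e at the transition state of path 3 and C4 with a charge of 0.04 e. Path 4 has C5 with a charge of -0.18 e at the transition state of path 4 and C4 with a charge of 0.04 e.

Now the products. Taken from the separate molecules, the four rings come out in rising order of the reaction energy in electronic energy between the separate, relaxed molecules of the two sides at ωB97M-V/def2-TZVP//B3LYP-D3(BJ)/def2-SVP in the gas phase: path 1, -31.3 kcal/mol, and path 2, -31.3 kcal/mol, and path 3, -30.7 kcal/mol, about the same; path 4, -29.6 kcal/mol.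

The geometries carry barriers of their own as well. Path 1 has a 12.9 kcal/mol barrier in electronic energy above the separated molecules at B3LYP-D3(BJ)/def2-SVP in the gas phase on path 1. Path 2 has a 12.6 kcal/mol barrier in electronic energy above the separated molecules at B3LYP-D3(BJ)/def2-SVP in the gas phase on path 2. Path 3 has a 15.5 kcal/mol barrier in electronic energy above the separated molecules at B3LYP-D3(BJ)/def2-SVP in the gas phase on path 3. Path 4 has a 15.3 kcal/mol barrier in electronic energy above the separated molecules at B3LYP-D3(BJ)/def2-SVP in the gas phase on path 4.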